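`C[C:2](=[CH2:7])[C:8](F)=[CH2:6].C[CH:5]=[O:1]`

Before any number is quoted, what exactly is changing, and among which atoms? The reacting atoms form a ring of six at the transition state: O1, C5, C6, C8, C2 and C7. The diene `[CH2:7]=[C:2](C)[C:8](=[CH2:6])F` carries a methyl group on C2 and a fluorine on C8, with the methylene ends C7 and C6. The aldehyde `C[CH:5]=[O:1]` brings C5 and O1. Two bonds form: C6-C5 is a new bond, and C7-O1 is a new bond. In the drawn structures C8-C2 rises to a double bond, while C6-C8 drops to a single bond, C2-C7 drops to a single bond and C5-O1 drops to a single bond. The shape of the saddle point is exo, and the product is `CC1=C(F)C[C@H](C)OC1`, a six-membered ring holding one oxygen.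

How high is the barrier? That question is incomplete until a convention is fixed. Here the level is ωB97M-V/def2-TZVP//B3LYP-D3(BJ)/def2-SVP in the gas phase and the energies are given in electronic energy, unless something else is named; a barrier is counted from the separated molecules. Under that convention the saddle point stands at a barrier of 27.4 kcal/mol in electronic energy above the separated molecules at ωB97M-V/def2-TZVP//B3LYP-D3(BJ)/def2-SVP in the gas phase.

What does the vibrational ground state do to this figure? With it included, the climb comes out as a barrier of 29.3 kcal/mol in electronic energy with zero-point energy above the separated molecules at ωB97M-V/def2-TZVP//B3LYP-D3(BJ)/def2-SVP in the gas phase. And the thermal terms? The next kind of energy yields a barrier of 28.4 kcal/mol in enthalpy above the separated molecules at ωB97M-V/def2-TZVP//B3LYP-D3(BJ)/def2-SVP in the gas phase.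

What happens once the free energy is asked for? On the geometry level itself, going from electronic energy to free energy (harmonic, 1 atm) at B3LYP-D3(BJ)/def2-SVP in the gas phase raises the barrier, counted from the separated molecules, by 14.3 kcal/mol. The saddle point then shows a barrier of 41.6 kcal/mol in free energy (harmonic, 1 atm) above the separated molecules at ωB97M-V/def2-TZVP//B3LYP-D3(BJ)/def2-SVP in the gas phase. Does the handling of the low modes matter? Treated the other way, the same climb is a barrier of 42.0 kcal/mol in free energy (low modes after Grimme, 1 atm) above the separated molecules at ωB97M-V/def2-TZVP//B3LYP-D3(BJ)/def2-SVP in the gas phase.

Which concentration is meant? The standard state of a free energy for dissolved species is a fixed reference concentration of each species, in place of the reference pressure used for a gas. Changing that reference leaves a barrier of 40.2 kcal/mol in free energy (low modes after Grimme, 1 M) above the separated molecules at ωB97M-V/def2-TZVP//B3LYP-D3(BJ)/def2-SVP in the gas phase.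

One question is still open: from where is the count taken? The two partners form a complex ahead of the saddle point, and that complex is a starting point of its own. Counted from it, the calculation finds a barrier of 29.0 kcal/mol in electronic energy above the complex of the two partners at ωB97M-V/def2-TZVP//B3LYP-D3(BJ)/def2-SVP in the gas phase. In free energy from that same zero the figure is a barrier of 32.3 kcal/mol in free energy (low modes after Grimme, 1 atm) above the complex of the two partners at ωB97M-V/def2-TZVP//B3LYP-D3(BJ)/def2-SVP in the gas phase. How far apart do the two zeros lie on the geometry level? There, counted from the complex of the two partners the barrier in electronic energy at B3LYP-D3(BJ)/def2-SVP in the gas phase is 3.1 kcal/mol higher than counted from the separated molecules. One caution: in a basis of this size each partner borrows the other's basis functions once the two are close, which lowers the complex and the transition state by a few kcal/mol against the separated molecules (basis-set superposition).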